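Which bonds have to be made and broken in `C[C@H:6]1[CH:4]=[C:9](c2ccc(F)cc2)[CH2:2][C:8]1=[O:5]>>C/[CH:6]=[CH:4]\[C:9](c1ccc(F)cc1)=[CH2:2].[C-:8]#[O+:5]`? C6-C8 breaks and C2-C8 breaks, and these are the only two bonds lost outright. No bond forms between atoms that stand apart in the ketone. All the other changes are changes of order between atoms that are already joined.

As drawn, from left to right, this step is a cheletropic loss of carbon monoxide from a cyclic ketone to a diene.

What is the starting molecule? It is a five-membered ring made up of C8, C6, C4, C9 and C2. C8 is the carbonyl carbon: it carries O5 and has C6 and C2 as its ring neighbours. The ring holds one carbon-carbon double bond, C4-C9, and that bond stands one atom away from the carbonyl carbon on either side, with C6 on one side and C2 on the other.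

What leaves the ring? Both breaking bonds end at C8, and C8 departs with O5 as `[C-:8]#[O+:5]`. In this small molecule, C8 is bonded to nothing but O5. C8-O5 goes from the double bond of the ketone to the triple bond of carbon monoxide, drawn with a negative formal charge on C8 and a positive one on O5.

What remains? The four carbons C6, C4, C9 and C2 stay linked as an open chain, `[CH2:2]=[C:9](/[CH:4]=[CH:6]\C)c1ccc(F)cc1`. C6-C4 rises to a double bond, C9-C2 rises to a double bond, and C4-C9 drops to a single bond. The new C6-C4 double bond is drawn cis, with the methyl group and C9 on the same side.

What does each reacting atom bear? C6 carries the methyl group and one hydrogen. It is a stereocentre in the ketone and is no longer one in the diene. C2 carries two hydrogens and no other group, and it ends as the methylene end of the diene. C4 carries one hydrogen. C9 carries a para-fluorophenyl group, which stays on C9 from start to end. The two carbons that part from C8 therefore differ as drawn: C6 has the methyl group on it, while C2 stands next to the aryl-bearing C9.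

A bond's progress is the share made of its change in Wiberg bond order from end to end of the path; the energies, electronic, in the gas phase, at B3LYP-D3(BJ)/def2-SVP, count from the minimum at the reactant end of the path. 58.1 kcal/mol up to the saddle point, +29.9 kcal/mol from end to end of the path. At the saddle point C6-C8 measures 2.13 Å (bond order 0.38) and C2-C8 measures 2.16 Å (bond order 0.39). On the mean the two breaking bonds have come 60% of their way at the saddle point; the 333 steps of its class computed alike show a median of 58%, eight of ten between 56% and 60%: this step lies at the upper edge of that span. Of these steps the half with a reaction energy of +28.4 kcal/mol or under has its saddle points at a median of 57%, the other half at 58%: in this class the two halves do not part clearly; this step is of the more uphill half. Three classes, computed alike and ordered by their median reaction energies, each with that median and, behind it, the median of how far the bonds have come at its saddle points: a 1,3-dipolar cycloaddition of a nitrone to an alkyne, 223 steps: -43.3 kcal/mol, 31%; a loss of carbon dioxide from a beta-lactone ([2+2] cycloreversion to an alkene), 142 steps: -14.7 kcal/mol, 59%; this step's class, 333 steps: +28.4 kcal/mol, 58%. With the geometries unchanged, a better level, ωB97M-V/def2-TZVP, gives this step a reaction energy of +25.2 kcal/mol. At ωB97M-V/def2-TZVP the median reaction energy for this step's class would be about +24 kcal/mol in place of +28.4 kcal/mol.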